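Which bonds change in the step `C[C@H:2]([C:6]#N)/[C:7](O)=[NH+:3]\[CH2-:1]>>C/[CH:2]=[C:7](\O)[NH:3][CH2:1][C:6]#N`, and what barrier does it carry at two levels of theory? C2 of the reactant carries a methyl group, one hydrogen and the cyano group, whose carbon is C6, and it is a stereocentre as drawn. C2 is also bonded to C7, which bears a hydroxyl group and is joined by a double bond to N3. N3 carries one hydrogen and a formal positive charge, and it is bonded to C1, a methylene end with a formal negative charge. The bonds that change in this step: a carbon-carbon bond forms, a carbon-carbon bond breaks, a carbon-carbon single bond becomes a double bond and a carbon-nitrogen double bond becomes a single bond; the members of its class, steps that start from one molecule, drawn from a public data set and recomputed here, share this pattern. The class takes in which changing bonds share an atom and leaves out all else in a structure; in size the members go up to 9 non-hydrogen atoms. C1 and C2 are not bonded to each other in the reactant: N3 and C7 stand between them. The cyano group passes from C2 to C1 across that chain. C2-C6 breaks, C1-C6 forms as a new bond, and C7-C2 rises to a double bond. In the product `C/[CH:2]=[C:7](\O)[NH:3][CH2:1][C:6]#N`, C1 is a neutral methylene that bears the cyano group, C2 is a doubly bonded carbon with the methyl group and one hydrogen, and the formal charges on N3 and C1 are gone. Barriers from the minimum at the reactant end of the path, in electronic energy, in the gas phase, on geometries optimised at B3LYP-D3(BJ)/def2-SVP. Between M06-2X/def2-TZVP and ωB97M-V/def2-TZVP this step's barrier moves by -0.8 kcal/mol: from 16.2 kcal/mol to 15.4 kcal/mol. That move has a median of -1.1 kcal/mol in its class (38 steps computed alike) and runs from -2.1 kcal/mol to -0.3 kcal/mol in eight of ten: this step lies inside that span. The rule to carry over to a next step of this class computed alike: barrier at M06-2X/def2-TZVP plus the class's median gives the barrier at ωB97M-V/def2-TZVP, within 1.0 kcal/mol for eight of ten or more of the steps counted. This step's own two misses: 0.8 kcal/mol with nothing added, 0.3 kcal/mol with the median added (15.1 kcal/mol against 15.4 kcal/mol); the second is within the allowance. This step is itself among the 38 steps counted.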